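How can one and the same saddle point have several barriers, and which of them is the barrier of this step?

Look at the bonds that have to be made and broken in `CC(C)C/[CH:3]=[CH:7]/[CH2:8][N+:1](C)(C)[O-:4]>>CC(C)C[C@H:3]([CH:7]=[CH2:8])[O:4][N:1](C)C`. C3-O4 forms and C8-N1 breaks. C7-C8 rises to a double bond and C3-C7 drops to a single bond. In the reactant N1 carries a formal positive charge and O4 a formal negative charge; in the product both are neutral, with O4 joined to C3 and to N1. The step drawn here, read from left to right, is a [2,3]-Meisenheimer rearrangement of an allylic amine oxide.

Two questions stand open. How high is the climb to the saddle point of this step? And how far does that height move when we change what we count as energy, the level of theory or the medium?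

We need a convention before any number means anything. Unless something else is named, an energy here is an electronic energy at ωB97M-V/def2-TZVP on geometries from B3LYP-D3(BJ)/def2-SVP in the gas phase and a barrier is counted from the reactant at its lowest located minimum. On that convention, the climb comes out as a 21.0 kcal/mol barrier above the reactant at its lowest located minimum, in electronic energy at ωB97M-V/def2-TZVP//B3LYP-D3(BJ)/def2-SVP in the gas phase.

Now go through the kinds of energy, one at a time. Zero-point energy is the vibrational energy that a molecule keeps even in its lowest vibrational state. With it included, the step has a 19.2 kcal/mol barrier above the reactant at its lowest located minimum, in electronic energy with zero-point energy at ωB97M-V/def2-TZVP//B3LYP-D3(BJ)/def2-SVP in the gas phase. As enthalpy, the step shows a 19.2 kcal/mol barrier above the reactant at its lowest located minimum, in enthalpy at ωB97M-V/def2-TZVP//B3LYP-D3(BJ)/def2-SVP in the gas phase. In free energy, the calculation places an 18.8 kcal/mol barrier above the reactant at its lowest located minimum, in free energy (harmonic, 1 atm) at ωB97M-V/def2-TZVP//B3LYP-D3(BJ)/def2-SVP in the gas phase. Changing the standard state brings an 18.8 kcal/mol barrier above the reactant at its lowest located minimum, in free energy (harmonic, 1 M) at ωB97M-V/def2-TZVP//B3LYP-D3(BJ)/def2-SVP in the gas phase. With the low modes handled differently, the step has a 19.0 kcal/mol barrier above the reactant at its lowest located minimum, in free energy (low modes after Grimme, 1 atm) at ωB97M-V/def2-TZVP//B3LYP-D3(BJ)/def2-SVP in the gas phase. Changing the standard state there as well gives a 19.0 kcal/mol barrier above the reactant at its lowest located minimum, in free energy (low modes after Grimme, 1 M) at ωB97M-V/def2-TZVP//B3LYP-D3(BJ)/def2-SVP in the gas phase.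

Now hold the structures still and change the level of theory. Keeping the structures of the saddle point and of the minima on both sides as B3LYP-D3(BJ)/def2-SVP gave them, the barrier in electronic energy above the reactant at its lowest located minimum in the gas phase is 11.9 kcal/mol at B3LYP-D3(BJ)/def2-SVP, 13.5 kcal/mol at B3LYP-D3(BJ)/def2-TZVP, 21.5 kcal/mol at M06-2X/6-31G(d), 14.4 kcal/mol at PBE0-D3(BJ)/def2-SVP and 21.0 kcal/mol at ωB97M-V/def2-TZVP. Each of these can also be read against the level that made the geometries. Take them in turn: going from B3LYP-D3(BJ)/def2-SVP to B3LYP-D3(BJ)/def2-TZVP//B3LYP-D3(BJ)/def2-SVP, in electronic energy in the gas phase, raises the barrier, counted from the reactant at its lowest located minimum, by 1.6 kcal/mol. Next, going from B3LYP-D3(BJ)/def2-SVP to PBE0-D3(BJ)/def2-SVP//B3LYP-D3(BJ)/def2-SVP, in electronic energy in the gas phase, raises the barrier, counted from the reactant at its lowest located minimum, by 2.5 kcal/mol. Then, going from B3LYP-D3(BJ)/def2-SVP to M06-2X/6-31G(d)//B3LYP-D3(BJ)/def2-SVP, in electronic energy in the gas phase, raises the barrier, counted from the reactant at its lowest located minimum, by 9.6 kcal/mol.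

The medium comes last, one solvent at a time. Going from the gas phase to a conductor-like polarizable continuum model of toluene at B3LYP-D3(BJ)/def2-SVP, in electronic energy, raises the barrier, counted from the reactant at its lowest located minimum, by 2.4 kcal/mol, and going from the gas phase to the SMD (solvation model based on density) continuum model of toluene at B3LYP-D3(BJ)/def2-SVP, in electronic energy, raises the barrier, counted from the reactant at its lowest located minimum, by 1.5 kcal/mol. Going from the gas phase to a conductor-like polarizable continuum model of acetonitrile at B3LYP-D3(BJ)/def2-SVP, in electronic energy, raises the barrier, counted from the reactant at its lowest located minimum, by 4.4 kcal/mol, and going from the gas phase to the SMD (solvation model based on density) continuum model of acetonitrile at B3LYP-D3(BJ)/def2-SVP, in electronic energy, raises the barrier, counted from the reactant at its lowest located minimum, by 3.6 kcal/mol.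

Where does the step lead? The calculation finds a -14.8 kcal/mol reaction energy between the minima at the two ends of the path, in electronic energy at B3LYP-D3(BJ)/def2-SVP in the gas phase. The step has a -12.0 kcal/mol reaction energy between the minima at the two ends of the path, in electronic energy at ωB97M-V/def2-TZVP//B3LYP-D3(BJ)/def2-SVP in the gas phase.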